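Start with the starting material as drawn, `CO[C@:2]12[CH:10]=[CH:1][C@H:7]([C:6](=O)[O:11]1)[CH:9]=[C:5]2C`. C2 carries the methoxy group and is tied to O11. Its neighbour C5 carries the methyl group. C7 carries one hydrogen and the carbonyl carbon C6, and C6 is tied to O11, so C6, O11 and the carbonyl oxygen form the bridge across the ring. The six-membered ring also holds two double bonds as drawn, C1-C10 and C9-C5.

The whole step is `CO[C@:2]12[CH:10]=[CH:1][C@H:7]([C:6](=O)[O:11]1)[CH:9]=[C:5]2C>>CO[c:2]1[cH:10][cH:1][cH:7][cH:9][c:5]1C.O=[C:6]=[O:11]`. As drawn, from left to right, this step is a retro-Diels-Alder loss of carbon dioxide from the bicyclic adduct of a 2-pyrone and an alkyne. The two bonds that break are C7-C6 and C2-O11. Carbon dioxide leaves as `O=C=O`, and the ring stays behind as `COc1ccccc1C`.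

From these groups one would expect C2-O11 to go ahead of C7-C6. The forecaster reasoned that stretching C2-O11 would put partial positive character on C2, where the methoxy oxygen and the neighbouring double bond should support it. The forecaster judged that breaking C7-C6 would develop far less stabilised charge. The forecaster pictured a path that would run in two stages through one transition state: the carbon-oxygen bond would loosen, then the carbon-carbon bond would give up carbon dioxide. The forecaster concluded that the transition state would be central: the methoxy group should pull it toward the reactant side, but the carbon-carbon bond would still have to weaken substantially. The forecaster also expected the methoxy group at C2 to lower the barrier.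

Now the calculation. What follows is electronic energy at B3LYP-D3(BJ)/def2-SVP in the gas phase, with each barrier counted from the minimum at the reactant end of the path, wherever nothing else is named. Bond orders are Wiberg bond orders in the IAO basis.

On the way up, the bonds to watch are C7-C6 and C2-O11. 25% into the stretch of the path in which the bonds change, the electronic energy at B3LYP-D3(BJ)/def2-SVP in the gas phase stands at 7.2 kcal/mol above the minimum at the reactant end of the path; C7-C6 is 1.63 Å long (bond order 0.79), C2-O11 is 1.85 Å long (0.50).

Where does the transition state lie? The transition state is reached at 32% of the stretch of the path in which the bonds change. The blind forecast that the transition state would be central does not hold: at the transition state the two breaking bonds stand, on average, at 34% of their change in bond order; under 40% counts as early and over 60% as late, so it is early; the per cent of the stretch measures something else, the place on the way.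

How high is that saddle? The calculation gives a barrier of 11.5 kcal/mol at ωB97M-V/def2-TZVP//B3LYP-D3(BJ)/def2-SVP in the gas phase, in electronic energy, above the minimum at the reactant end of the path. Beside it stands a barrier of 7.6 kcal/mol at B3LYP-D3(BJ)/def2-SVP in the gas phase, in electronic energy, above the minimum at the reactant end of the path. The blind forecast of 24.0 kcal/mol for the barrier in electronic energy above the minimum at the reactant end of the path at B3LYP-D3(BJ)/def2-SVP in the gas phase was 16.4 kcal/mol too high.

Past the saddle point, look again at C7-C6 and C2-O11. 48% into the stretch of the path in which the bonds change, the electronic energy at B3LYP-D3(BJ)/def2-SVP in the gas phase stands at 4.8 kcal/mol above the minimum at the reactant end of the path; C7-C6 is 1.80 Å long (bond order 0.56), C2-O11 is 2.08 Å long (0.22). At 48% of that stretch the path is not yet at its end: the energy there lies 55.3 kcal/mol above the minimum at the product end of the path. For the whole step, the calculation finds a reaction energy of -50.5 kcal/mol at B3LYP-D3(BJ)/def2-SVP in the gas phase, in electronic energy, between the minima at the two ends of the path.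

Do the bonds move as one or in separate stages? The blind forecast that the path would run in two stages does not hold: along the path the bonds change in one stage.

And which of C2-O11 and C7-C6 moves sooner? The forecast that C2-O11 would change before C7-C6 along the path holds: along the path C2-O11 changes before C7-C6.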